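Put an acetyl pyridinium, an acetate and a hydroxyl group side by side: at the transition state, which oxygen holds the proton, and which atom holds the acetyl carbon?

Here is the reaction as drawn, with the reacting atoms labelled: `O[C@@H]1[C@H]([C@H](O)O[C@@H]([C@H]1O)COC(=O)c1cc(O)c(O)c(O)c1)[OH:2].c1c[n+:4](ccc1N(C)C)[C:3](=O)C.C[C:8](=[O:7])[O-:1]>>C([C@H]1O[C@H]([C@@H]([C@H]([C@@H]1O)O)[O:2][C:3](=O)C)O)OC(=O)c1cc(c(c(O)c1)O)O.[O:7]=[C:8]([OH:1])C.c1(cc[n:4]cc1)N(C)C`

The step is an acyl transfer from an acyl pyridinium ion to an alcohol, with a carboxylate taking the proton.

What can you read off the structures? O2 is a hydroxyl oxygen on the ring of the substrate, and it carries H2. Its ring carbon stands next to the carbon that bears the ring oxygen and a hydroxyl group. The ester group hangs on a methylene carbon attached to that ring, and none of its bonds is drawn as changing. C3 is the acetyl carbon: it bears a methyl group and a carbonyl oxygen, and it is bonded to N4, the positively charged ring nitrogen. A dimethylamino group sits on the ring carbon across from N4. O1 is the negatively charged oxygen of the acetate, and C8 carries O1 and O7.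

Which bonds have to change? O2-C3 forms and C3-N4 breaks; O2-H2 breaks and H2-O1 forms. The products are an acetate ester at O2, a neutral pyridine and a carboxylic acid.

What is open? Which oxygen has H2 at the saddle? How close is O2 to C3 there, and how firmly does N4 hold C3?

Take the proton. For its old bond, the optimised structures give O2-H2 of length 0.98 Å at the start of the path and O2-H2 at 1.54 Å at the saddle point. On the acetate side, you find H2-O1 measuring 1.02 Å at the transition state and H2-O1 at 0.99 Å in the path's last minimum.

Now the acetyl carbon. Toward the pyridine nitrogen, the calculation returns C3-N4 of length 1.46 Å at the path's start and C3-N4 at 1.56 Å in the transition structure. Toward the hydroxyl oxygen, you see O2-C3 at 1.79 Å at the transition state and O2-C3 at 1.35 Å at the end of the path.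

Can you put a bond strength beside those lengths? One note first: GFN2-xTB provided the Wiberg bond orders. For the proton you get an O2-H2 bond order of 0.12 at the saddle and an H2-O1 bond order of 0.71. Around the acetyl carbon you get a C3-N4 bond order of 0.77 and an O2-C3 bond order of 0.47. What of the acetate itself? Its carbon-oxygen bonds carry a C8-O1 bond order of 1.26 and a C8-O7 bond order of 1.64.

Now you can ask about energy. A note on the convention: barriers count from the path's first minimum, in gas-phase electronic energy; in that minimum the molecules form a single complex. The origin of both geometries and energies is OrbMol v2 (a neural network potential). The potential imitates ωB97M-V/def2-TZVPD. Each electronic energy holds a correction from a small network taught on like steps at the potential's target DFT level.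

How high is the step? You are looking at a barrier that comes to 19.9 kcal/mol. The start is one located arrangement of the partners, in one conformer, which need not be the lowest.

And what of the products? The step has a reaction energy of -3.8 kcal/mol between the path's two minima, with the products together as one complex. Zero-point energy is not part of the electronic energies, while a hydrogen moves in this step. Not drawn is a hydrogen bond at all three points, from a hydroxyl hydrogen that stays on its atom to O7. A hydrogen bond that is not drawn joins a hydroxyl hydrogen of the substrate that stays on its atom to O7 at the start. The drawing leaves out a hydrogen bond from the former H2 to a carbonyl oxygen (one bond from C3), present at the end. At the end of this path the pyridine has left the carbon; a shallow tetrahedral adduct on the way is not ruled out at the reference level.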